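Start with the ring of five reacting atoms at the endo transition state, and read its members off the reaction as drawn: `CC(=O)/[CH:5]=[N+:1](/C)[O-:9].COC(=O)[CH:8]=[CH2:6]>>COC(=O)[C@@H:8]1[O:9][N:1](C)[C@@H:5](C(C)=O)[CH2:6]1`. As drawn, from left to right, this step is a 1,3-dipolar cycloaddition of a nitrone to an alkene.

Which atoms does each molecule bring? The nitrone `CC(=O)/[CH:5]=[N+:1](/C)[O-:9]` brings three: C5, N1 and O9. C5 carries a hydrogen and an acetyl group and is double-bonded to N1. N1 bears a methyl group and a positive formal charge, and O9, singly bonded to N1, bears a negative formal charge. The alkene `COC(=O)[CH:8]=[CH2:6]` brings the other two atoms: C6 is its methylene end, and C8 carries a hydrogen and the methoxycarbonyl group.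

Which bonds change, then? Two bonds form: C5-C6 joins the methylene end to the carbon with the acetyl group, and O9-C8 joins the nitrone oxygen to the carbon with the ester group. C5-N1 drops to a single bond, and C6-C8 drops to a single bond.

And what do you have at the end? The product `COC(=O)[C@@H:8]1[O:9][N:1](C)[C@@H:5](C(C)=O)[CH2:6]1` holds a new ring of five atoms and no formal charge, and C5 and C8 are now stereocentres as drawn.

In this class two molecules meet at the saddle point; level, geometries and harmonic frequencies: B3LYP-D3(BJ)/def2-SVP; ideal gases, 298.15 K, 1 atm each; barriers count from the separated molecules. To the electronic barrier are added the changes in zero-point energy and thermal enthalpy and the entropy term, which is minus the temperature times the change in entropy. The electronic barrier of this step, 3.6 kcal/mol, becomes 17.9 kcal/mol in free energy: the correction amounts to +14.3 kcal/mol. +13.6 kcal/mol is the entropy term by itself: where two molecules moved and turned freely, one unit does so at the saddle point, and the rest has become vibration. The class is counted over 318 steps: their median correction is +14.6 kcal/mol, and four in five of them fall between +13.6 kcal/mol and +15.5 kcal/mol; the step told here lies inside that range. The rule to carry over: electronic barrier plus 14.6 kcal/mol gives the barrier in free energy, within 1.0 kcal/mol for at least four in five counted steps. For this step the sum is 18.2 kcal/mol, the computed barrier 17.9 kcal/mol: a gap of 0.3 kcal/mol, inside the margin.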